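How high is the barrier of the step `Fc1cc(F)cc([C@:4]23[CH:2]=[CH:7][C@H:5]([CH:10]=[CH:8]2)[CH2:6][CH2:1]3)c1>>Fc1cc(F)cc(-[c:4]2[cH:2][cH:7][cH:5][cH:10][cH:8]2)c1.[CH2:6]=[CH2:1]`, and what does its transition state look like?

The forecaster had the structures, the bonds that change, the level, the medium and the question in front of it, and it saw no number of the calculation. Anyone can read the same drawing. In the reactant `Fc1cc(F)cc([C@:4]23[CH:2]=[CH:7][C@H:5]([CH:10]=[CH:8]2)[CH2:6][CH2:1]3)c1` a six-membered ring runs through C4, C2, C7, C5, C10 and C8, and it holds the double bonds C2-C7 and C10-C8. A two-carbon bridge spans this ring: C1 sits on C4, C6 sits on C5, and C1 and C6 are joined to each other. C4 bears the difluorophenyl group, while C5 bears a hydrogen. Two bonds break, C4-C1 and C5-C6. C6-C1 rises to a double bond. The bridge leaves as the alkene `C=C`, and the ring stays behind in `Fc1cc(F)cc(-c2ccccc2)c1`, now an arene ring that still bears the difluorophenyl group.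

As drawn, from left to right, this step is a retro-Diels-Alder loss of an alkene from a bicyclooctadiene to an arene.

The forecaster reasoned that both bridge bonds must stretch at once before the stabilisation of the new ring is available. It judged that the barrier would come from this need, and it settled on a figure for that barrier from the structures alone. The forecaster then looked at the difference between the two bridgeheads. It thought that the aryl group could delocalise developing radical or partial-charge character at C4. The forecaster argued that C5, with only its hydrogen, would have no such help. It therefore expected C4-C1 to be stretched more than C5-C6 at the transition state. The forecaster assumed that both bonds would begin as normal single bonds and end between separated fragments. It concluded that the transition state would sit roughly midway along the path, and it called that position central.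

The energies come next. The level is ωB97M-V/def2-TZVP//B3LYP-D3(BJ)/def2-SVP in the gas phase and the energies are given in free energy (low modes after Grimme, 1 atm), unless something else is named; a barrier is counted from the minimum at the reactant end of the path. Across the whole step the calculation gives a reaction energy in free energy (low modes after Grimme, 1 atm) between the minima at the two ends of the path at ωB97M-V/def2-TZVP//B3LYP-D3(BJ)/def2-SVP in the gas phase that comes to -12.1 kcal/mol. The path has a single stage. On that path the molecule has to pass a 30.3 kcal/mol barrier in free energy (low modes after Grimme, 1 atm) above the minimum at the reactant end of the path at ωB97M-V/def2-TZVP//B3LYP-D3(BJ)/def2-SVP in the gas phase. The blind forecast of 36.0 kcal/mol for the barrier in free energy (low modes after Grimme, 1 atm) above the minimum at the reactant end of the path at ωB97M-V/def2-TZVP//B3LYP-D3(BJ)/def2-SVP in the gas phase came out 5.7 kcal/mol too high.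

The geometry of the two breaking bonds is the next question. The path takes the bridgehead C4 and its neighbour C1 from a C4-C1 distance of 1.59 Å at the reactant end of the path to a C4-C1 distance of 2.16 Å at the transition state. The forecast of 2.30 Å for C4-C1 came out 0.14 Å too long, which counts as a hit. At the other bridgehead the path runs from a C5-C6 distance of 1.57 Å at the reactant end of the path to a C5-C6 distance of 2.02 Å at the transition state. The forecast of 2.15 Å for C5-C6 came out 0.13 Å too long, which counts as a hit. Set against each other, C5-C6 at the transition state, 2.02 Å, is shorter than C4-C1, 2.16 Å.

What the bonds look like electronically comes from the bond orders. Bond orders are Wiberg bond orders in the IAO basis and charges are IAO charges, at B3LYP-D3(BJ)/def2-SVP. The two breaking bonds show a C4-C1 bond order of 0.44 at the transition state and a C5-C6 bond order of 0.52. The departing bridge has a C6-C1 bond order of 1.40. Around the bridgehead C4 the ring shows a C4-C2 bond order of 1.17 and a C4-C8 bond order of 1.18, and around the bridgehead C5 it shows a C7-C5 bond order of 1.18 and a C5-C10 bond order of 1.18. The remaining two ring bonds stand at a C2-C7 bond order of 1.69 and a C10-C8 bond order of 1.70.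

The bridge carbons can be followed by their charges as well. The calculation has -0.22 e on C1 at the reactant end of the path and -0.26 e on C1 at the transition state. Its partner in the bridge carries -0.23 e on C6 at the reactant end of the path and -0.27 e on C6 at the transition state.

How far have the breaking bonds come? C4-C1 has covered 53% of the way to its product bond order, and C5-C6 has covered 45% of the way to its product bond order. The two breaking bonds have made 49% of their change in bond order on average. As for the position of the transition state along the path, the blind forecast that the transition state would be central holds: this is a central transition state.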